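For the step `Cl[c:8]1o[cH:7][cH:6][cH:4]1.C1COC([CH:9]=[O:5])O1>>Cl[C@:8]12O[C@H:7]([CH:6]=[CH:4]1)[O:5][C@H:9]2C1OCCO1`, how high is the barrier, and how far does that number differ from one level of theory to the next?

The ring in which the bonds change holds six atoms at the saddle point, C8, C4, C6, C7, O5 and C9, and the transition state is exo. In the five-membered ring of `Cl[c:8]1[cH:4][cH:6][cH:7]o1`, C8 carries the chlorine and the ring oxygen joins C8 to C7. In `[O:5]=[CH:9]C1OCCO1`, C9 is the aldehyde carbon, double-bonded to O5, and it carries a second five-membered ring with two oxygens. Two bonds form, C8-C9 and C7-O5. C4-C6 rises to a double bond. C8-C4 drops to a single bond, C6-C7 drops to a single bond, and C9-O5 drops to a single bond. The ring oxygen stays bonded to C8 and C7 in `Cl[C@]12C=C[C@H](O[C@H]1C1OCCO1)O2`. As drawn, from left to right, this step is a hetero-Diels-Alder reaction of a diene with a heterodienophile.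

Three questions are open. How high does the saddle point stand above the separated molecules at each level? What is the reaction energy at each level? How large is the gap between each single point and the level of the geometry?

The saddle point and the minima on both sides were optimised at B3LYP-D3(BJ)/def2-SVP, and each other level is a single point on those geometries. The level is B3LYP-D3(BJ)/def2-SVP in the gas phase, the energies are given in electronic energy and a barrier is counted from the separated molecules, unless something else is named. The barrier comes first, with the level of the geometry at the head and the four single points behind it. Level after level on the same structures (the saddle point and the minima on both sides, from B3LYP-D3(BJ)/def2-SVP), the barrier in electronic energy above the separated molecules in the gas phase reads 18.2 kcal/mol at B3LYP-D3(BJ)/def2-SVP, 22.5 kcal/mol at M06-2X/def2-TZVP, 18.9 kcal/mol at PBE0-D3(BJ)/def2-TZVP, 21.1 kcal/mol at ωB97M-V/def2-TZVP and 25.1 kcal/mol at ωB97X-D/def2-TZVP.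

Now the reaction energies, from the two separated reactants to the bridged product. For the step as drawn, the level of the geometry gives a -0.2 kcal/mol reaction energy between the separate, relaxed molecules of the two sides, in electronic energy at B3LYP-D3(BJ)/def2-SVP in the gas phase. The first two single points give a -1.8 kcal/mol reaction energy between the separate, relaxed molecules of the two sides, in electronic energy at M06-2X/def2-TZVP//B3LYP-D3(BJ)/def2-SVP in the gas phase and a -3.3 kcal/mol reaction energy between the separate, relaxed molecules of the two sides, in electronic energy at PBE0-D3(BJ)/def2-TZVP//B3LYP-D3(BJ)/def2-SVP in the gas phase. The remaining two give a -3.8 kcal/mol reaction energy between the separate, relaxed molecules of the two sides, in electronic energy at ωB97M-V/def2-TZVP//B3LYP-D3(BJ)/def2-SVP in the gas phase and a 1.4 kcal/mol reaction energy between the separate, relaxed molecules of the two sides, in electronic energy at ωB97X-D/def2-TZVP//B3LYP-D3(BJ)/def2-SVP in the gas phase.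

The gaps remain, taken one single point at a time and in the same order. Set against B3LYP-D3(BJ)/def2-SVP, M06-2X/def2-TZVP//B3LYP-D3(BJ)/def2-SVP raises the barrier, counted from the separated molecules, by 4.3 kcal/mol; both barriers are in electronic energy in the gas phase. Next, set against B3LYP-D3(BJ)/def2-SVP, PBE0-D3(BJ)/def2-TZVP//B3LYP-D3(BJ)/def2-SVP moves the barrier, counted from the separated molecules, by 0.7 kcal/mol: the two values count as about the same; both barriers are in electronic energy in the gas phase. For the third single point, set against B3LYP-D3(BJ)/def2-SVP, ωB97M-V/def2-TZVP//B3LYP-D3(BJ)/def2-SVP raises the barrier, counted from the separated molecules, by 2.9 kcal/mol; both barriers are in electronic energy in the gas phase. And for the fourth, set against B3LYP-D3(BJ)/def2-SVP, ωB97X-D/def2-TZVP//B3LYP-D3(BJ)/def2-SVP raises the barrier, counted from the separated molecules, by 6.9 kcal/mol; both barriers are in electronic energy in the gas phase.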